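`Fc1c(F)c(F)c([N:3]=[N+:1]=[N-:8])c(F)c1F.C[C:9](C)=[CH2:2]>>C[C:9]1(C)[N:8]=[N:1][N:3](c2c(F)c(F)c(F)c(F)c2F)[CH2:2]1`

`C[N:3]=[N+:1]=[N-:8].C[C:9](C)=[CH2:2]>>C[N:3]1[N:1]=[N:8][C:9](C)(C)[CH2:2]1`

As drawn, from left to right, either reaction is a 1,3-dipolar cycloaddition of an azide to an alkene.

What stays the same in both reactions is the alkene and the chain of three nitrogens. The alkene is a four-carbon molecule with a double bond between C2, a plain methylene end, and C9, which carries two methyl groups. The azide is a run of three nitrogens, N3, N1 and N8, drawn with a positive charge on the central N1 and a negative charge on the end atom N8.

In the pentafluorophenyl member, N3 is attached to a benzene ring whose other five positions all carry fluorine. In the methyl member, N3 carries a single methyl group instead. That group is the one change between the two reactions, and it sits directly on N3, a reacting atom that gains a bond.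

Two bonds form in each reaction: N3-C2 joins the substituted end of the azide to the methylene end of the alkene, and N8-C9 joins the end nitrogen to the carbon with the two methyl groups. C2-C9 drops to a single bond, and N3-N1 drops to a single bond. No bond breaks as drawn, and no atom leaves.

Each product is a ring of five atoms, N3, N1, N8, C9 and C2, with a double bond between N1 and N8 and no formal charges. C9 keeps its two methyl groups, and N3 keeps its own group: pentafluorophenyl in one product, methyl in the other.

Which barrier is the lower is said only for gaps over 1.0 kcal/mol; the numbers compared are electronic energies at B3LYP-D3(BJ)/def2-SVP; each structure is the one optimised in the gas phase, and the solvent model is laid on it by a single point; both members' barriers are counted from the separated molecules. In the gas phase the barrier is 12.8 kcal/mol for the pentafluorophenyl member and 15.7 kcal/mol for the methyl member; the pentafluorophenyl member's is the lower by 2.9 kcal/mol. In a conductor-like polarizable continuum model of toluene one finds a barrier of 13.5 kcal/mol for the pentafluorophenyl member and of 16.7 kcal/mol for the methyl member: the two lie 3.2 kcal/mol apart, and the pentafluorophenyl member has the lower barrier. The change from the gas phase to the conductor-like model of toluene moves the pentafluorophenyl member's barrier by +0.7 kcal/mol and the methyl member's by +1.0 kcal/mol: the gap (the methyl member's barrier less the pentafluorophenyl member's) goes from +2.9 kcal/mol to +3.2 kcal/mol and so moves by 0.3 kcal/mol. With 490 pairs of 505 reactions of this class counted, the sizes of the moves have these medians: 0.8 kcal/mol for a barrier, 0.3 kcal/mol for a gap; for eight of ten gaps the move is 0.6 kcal/mol or less; of the 278 pairs whose gap is called in the gas phase, the order is kept in the conductor-like model of toluene by 253, turned round by none and too close to call for 25; the count holds this pair too. When a further pair of the class is taken up, what the gap is in the gas phase serves as the estimate in the conductor-like model of toluene, and 0.6 kcal/mol is what eight of ten keep within; a single barrier is another matter: its median move, 0.8 kcal/mol, is at least twice the gap's, 0.3 kcal/mol; the 0.6 kcal/mol comes from the spread of the gaps' moves and holds nothing of the error of the continuum model. The gap of this pair moves by 0.3 kcal/mol, which lies within the 0.6 kcal/mol of eight in ten; the order of the two holds, with the pentafluorophenyl member the lower in the gas phase as in the conductor-like model of toluene.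

How often such an estimate holds was counted on some computed cases of the class; for further cases it may hold less often.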